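In `C[C:7](C)=[CH:2]N.[H]/N=[C:8](\C)[NH2:9]>>[H]/N=[C:8](\C)[C@H:2](N)[C:7](C)(C)[NH2:9]` the bonds to be made are C8-C2 and N9-C7, and the bond to be broken is C8-N9. In this step, as in every member of its class, a carbon-carbon bond forms, a carbon-nitrogen bond forms, a carbon-nitrogen bond breaks and a carbon-carbon double bond becomes a single bond; the members are steps that start from two molecules, all from a public data set and recomputed here. Membership goes by the changing bonds and by which of them share an atom, not by what else the molecules bear; the largest member has 10 non-hydrogen atoms. One molecule, `C[C:7](C)=[CH:2]N`, is an enamine: its carbon-carbon double bond joins C7, which bears two methyl groups, to C2, which bears one hydrogen and an amino group. The other molecule, `[H]/N=[C:8](\C)[NH2:9]`, is an amidine: C8 bears a methyl group, an imino group with its hydrogen, and the amino nitrogen N9, which carries two hydrogens. The bond that breaks lies inside the amidine, between C8 and this amino nitrogen. The new C8-C2 bond forms at the enamine carbon that bears the amino group, the new N9-C7 bond forms at the enamine carbon that bears the two methyl groups, and C7-C2 drops to a single bond. At the saddle point the reacting atoms C8, C2, C7 and N9 form a ring of four atoms. The product `[H]/N=[C:8](\C)[C@H:2](N)[C:7](C)(C)[NH2:9]` is an open chain: C7 now bears an amino group along with its two methyl groups, C8 bears the carbon C2 in place of an amino group, and C2 is drawn as a stereocentre.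

In this class two molecules meet at the saddle point; its barriers here are measured from the separated molecules, at B3LYP-D3(BJ)/def2-SVP, on that level's own geometries and harmonic frequencies, each gas ideal at 1 atm, 298.15 K. Three terms lead from the electronic barrier to the free energy of activation: zero-point energy, thermal enthalpy, and minus the temperature times the entropy, each as a change. In electronic energy the barrier is 53.0 kcal/mol, in free energy 68.0 kcal/mol: this step's correction comes to +15.0 kcal/mol. +15.3 kcal/mol is the entropy term by itself: where two molecules moved and turned freely, one unit does so at the saddle point, and the rest has become vibration. Counted over 210 of the class's steps, the correction has a median of +14.1 kcal/mol; the middle four fifths reach from +12.6 kcal/mol to +15.5 kcal/mol; the step told here lies inside that range. Adding 14.1 kcal/mol to the electronic barrier of each of these steps gave the one in free energy to within 1.5 kcal/mol in at least four cases in five: the margin to keep. 53.0 kcal/mol plus 14.1 kcal/mol makes 67.1 kcal/mol; computed: 68.0 kcal/mol; the gap, 0.9 kcal/mol, lies inside the margin.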